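`C[C:7]([CH:8]=[CH2:1])=[CH2:6].O=C1C=CC(=O)[CH:9]=[C:4]1Cl`

One group changes: the methyl on C7 of the diene `[CH2:1]=[CH:8][C:7](=[CH2:6])C` becomes a fluoro group on C7 of `C=CC(=C)F`, and everything else stays as it was. Both dienes meet the same chlorinated ring, `O=C1C=CC(=O)C(Cl)=C1`. For the methyl member, the reaction drawn with its atom labels is `C[C:7]([CH:8]=[CH2:1])=[CH2:6].O=C1C=CC(=O)[CH:9]=[C:4]1Cl>>C[C:7]1=[CH:8][CH2:1][C@:4]2(Cl)C(=O)C=CC(=O)[C@@H:9]2[CH2:6]1`, and the fluoro member runs over the same labelled atoms.

In the drawing, two bonds form, C1-C4 and C6-C9, and a six-membered ring closes. C7 takes part in neither new bond, and its own bonds still change: C8-C7 rises to a double bond and C7-C6 drops to a single bond, while elsewhere C1-C8 and C4-C9 also drop to single bonds. The group sits on an atom whose bonds change, right next to C6, where C6-C9 forms. C1 lies two bonds from C7, through C8.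

That leaves three plain questions. How high is the barrier with each group? Does the bond next to the group, or the one at the other end of the diene, get going sooner? Where does each reaction finish?

What follows is electronic energy at ωB97M-V/def2-TZVP on geometries from B3LYP-D3(BJ)/def2-SVP in the gas phase wherever nothing else is named, with each barrier counted from the separated molecules. In the calculation, going from the fluoro member to the methyl member lowers the barrier in electronic energy above the separated molecules at ωB97M-V/def2-TZVP//B3LYP-D3(BJ)/def2-SVP in the gas phase by 2.4 kcal/mol, from 15.9 kcal/mol to 13.5 kcal/mol.

Now for the transition states, each an endo arrangement in which the reacting atoms form a ring of six atoms. The bond orders are of Wiberg's kind, in the IAO basis, at B3LYP-D3(BJ)/def2-SVP.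

Start with C6-C9, the new bond beside the group, and set it against C1-C4, the new bond at the other end. With fluoro in place, at the transition state of the fluoro member, C6-C9 is further along than C1-C4, and C1-C4 at the transition state of the fluoro member, 2.42 Å, is longer than C6-C9, 2.06 Å. With methyl in place, at the transition state of the methyl member, C6-C9 is further along than C1-C4, and C6-C9 at the transition state of the methyl member, 2.08 Å, is shorter than C1-C4, 2.42 Å.

How do the two members compare across the whole bond-making picture? The two members are about the same in the C1-C4 distance, the C6-C9 distance, the mean share of their change in bond order that the two forming bonds have made and the synchronicity, all at the transition state. And how far along the path does each one stand? The transition state is early in both members.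

Then the finish, once both rings are closed and the products have relaxed. The reaction energy in electronic energy between the separate, relaxed molecules of the two sides at ωB97M-V/def2-TZVP//B3LYP-D3(BJ)/def2-SVP in the gas phase for the methyl member, -46.6 kcal/mol, is lower than that for the fluoro member, -45.1 kcal/mol.

Back to the barriers, now taken from the geometry calculation itself: the barrier in electronic energy above the separated molecules at B3LYP-D3(BJ)/def2-SVP in the gas phase for the fluoro member, 9.0 kcal/mol, is higher than that for the methyl member, 6.2 kcal/mol.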